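The drawn structure is `Cc1ccc([C@@H](c2c(O)ccc3ccccc23)[CH2:2][C:6](=O)[N:4]2[CH2:7][C@@H:3]([CH3:1])[CH2:5][C@H:9]([CH3:8])[CH2:10]2)cc1`. At the far end sits a tolyl ring, a benzene ring whose methyl group lies opposite its point of attachment. That ring is bonded to a stereogenic methine carbon, which also carries a naphthalene unit with a hydroxy group on the ring carbon next to the point of attachment. From the methine carbon the chain runs through the methylene carbon C2 to the carbonyl carbon C6, and C6 is bonded to the ring nitrogen N4, making the link an amide. The ring runs from N4 through C7, C3, C5, C9 and C10 and back to N4, and these atoms form the moving part. What happens here is a piperidine ring leaving its chair. C7 and C10 are the methylene carbons beside the nitrogen, C5 is the methylene carbon between the substituted carbons, and the methyl carbons C1 and C8 hang on C3 and C9. The acyl arm stands on N4, outside the ring. The drawing leaves the shape of this ring open. Which methyl group stands axial at the start, and which equatorial? What shape does the ring reach? Does N4 remain planar, and does the amide twist about C6-N4 on the way? How tall is the barrier? A neural network potential named OrbMol v2 supplied the coordinates and energies. C1 on C3 is axial and C8 on C9 is equatorial in the starting chair. The path starts from this chair, which need not be the lower one. The two minima are a chair and a twist-boat. The potential was trained to match ωB97M-V/def2-TZVPD. The total pucker of the ring goes from 0.56 Å in the chair to 0.56 Å at the top and to 0.75 Å in the twist-boat. The total of the bond angles around N4 is about 360° in the chair, 360° at the top and about 360° in the twist-boat. The twist about C6-N4 (zero when flat) measures about 0° at the top. Gas-phase electronic energy is meant, measured from the starting form, if nothing else is said. Passage from the chair to the top costs an 8.3 kcal/mol barrier in electronic energy. The barrier rests on one starting conformer. Thermal corrections give 8.2 kcal/mol as the free energy of activation at 298 K (low modes treated after Grimme). The step ends 4.3 kcal/mol above its start in electronic energy. In free energy at 298 K the end lies at 3.7 kcal/mol against the start. The calculation lists 4.0 kcal/mol in electronic energy for the reverse step. The other chair lies beyond this step and was not computed.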